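`Clc1ccc([C:4]2=[CH:6][CH:1]=[CH:3][C@H:2]2[SiH3:7])cc1>>Clc1ccc([C:4]2([SiH3:7])[CH:2]=[CH:3][CH:1]=[CH:6]2)cc1`

`F[C:4]1=[CH:6][CH:1]=[CH:3][C@H:2]1[SiH3:7]>>F[C:4]1([SiH3:7])[CH:6]=[CH:1][CH:3]=[CH:2]1`

The two reactions shown share their class: either one, taken from left to right as drawn, is a [1,5]-sigmatropic shift of a silyl group around a cyclopentadiene ring.

The 4-chlorophenyl member and the fluoro member share their frame on both sides of the arrow: a five-membered carbon ring with two double bonds, carrying one silyl group. On the left-hand side of each reaction the silyl silicon, Si7, sits on C2, the ring carbon with a hydrogen and no double bond. On the right-hand side Si7 sits on C4, and C4 is the ring carbon with no double bond. The right-hand side has the Si7-C4 bond, which the left-hand side lacks, and Si7-C2 is gone. In the ring, C4-C6 drops to a single bond, C1-C3 drops to a single bond, C2-C3 rises to a double bond and C6-C1 rises to a double bond. The one group that is changed sits on C4: a 4-chlorophenyl ring in the 4-chlorophenyl member, bound through the ring carbon opposite the chlorine, and a fluorine atom in the fluoro member. It stands on C4 on both sides, directly on an atom whose bonds change, and next to C2, the carbon that has lost its bond to silicon.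

A difference of 1.0 kcal/mol or less is too close to call; above that, the lower reaction energy is the more negative or less positive one; at neither level is a structure relaxed again: reactants and products stand as optimised at B3LYP-D3(BJ)/def2-SVP; the reaction energies compared are electronic ones, for the gas phase; for both members the reaction energy is taken between the reactant and the product, each at its lowest located minimum, right-hand side less left-hand side.

The reaction energies at B3LYP-D3(BJ)/def2-SVP are 7.7 kcal/mol (the 4-chlorophenyl member) and 9.3 kcal/mol (the fluoro member): the 4-chlorophenyl member is lower in reaction energy by 1.6 kcal/mol.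

Taken at B3LYP-D3(BJ)/def2-TZVP, the reaction energy is 7.3 kcal/mol in the 4-chlorophenyl member's case and 8.2 kcal/mol in the fluoro member's; the two differ by 0.9 kcal/mol: too close to call.

The fluoro member's reaction energy less the 4-chlorophenyl member's equals the energy of an exchange on paper, in which the fluoro member's reaction runs forwards and the 4-chlorophenyl member's backwards.

As the level changes, the 4-chlorophenyl member's reaction energy shifts by -0.4 kcal/mol, the fluoro member's by -1.1 kcal/mol: the difference goes from +1.6 kcal/mol to +0.9 kcal/mol, a change of 0.7 kcal/mol.

For this class the count runs over 132 pairs, which draw on 107 reactions: by size, reaction energies shift by 0.4 kcal/mol in the median and differences change by 0.4 kcal/mol; eight in ten differences change by no more than 0.8 kcal/mol; of 112 pairs with a lower member at B3LYP-D3(BJ)/def2-SVP, that member is still the lower at B3LYP-D3(BJ)/def2-TZVP in 101, the other one in none, and the call is too close in 11; this pair is part of that count.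

If a further pair from the class is to be judged, take the difference as it stands at B3LYP-D3(BJ)/def2-SVP and use that value at B3LYP-D3(BJ)/def2-TZVP: eight pairs out of ten stay within 0.8 kcal/mol; the ranking is kept in 101 of 112 ranked pairs; for a single reaction energy the median shift, 0.4 kcal/mol, is not above the 0.4 kcal/mol by which a difference changes; the 0.8 kcal/mol reflects how the differences scatter, not how accurate either level is.

This pair's own difference changes by 0.7 kcal/mol between the two settings, within the rule's 0.8 kcal/mol; and a ranking is possible at B3LYP-D3(BJ)/def2-SVP (the 4-chlorophenyl member lower) but not at B3LYP-D3(BJ)/def2-TZVP.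

How often such an estimate holds was counted on some computed cases of the class; for further cases it may hold less often.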